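Look at what sits on the reacting atoms of `O=[N+]([O-])c1ccc([C:5]#[N+:6][O-:4])cc1` and `C[C:9]#[C:1]Br`. C5 carries a benzene ring with a nitro group in the para position, and C5 is joined to N6, which holds O4. On the other partner, C9 carries a methyl group and C1 carries a bromine. The whole step as drawn is `O=[N+]([O-])c1ccc([C:5]#[N+:6][O-:4])cc1.C[C:9]#[C:1]Br>>C[c:9]1[c:5](-c2ccc([N+](=O)[O-])cc2)[n:6][o:4][c:1]1Br`. Two bonds form, C5-C9 and O4-C1, and the product has a five-membered ring made of C1, C9, C5, N6 and O4, with the bromine on C1 and the methyl group on C9.

As drawn, from left to right, this step is a 1,3-dipolar cycloaddition of a nitrile oxide to an alkyne.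

Anyone planning to make this ring has two questions. How high is the barrier on the way there, and how much does the figure depend on the level used? The saddle point, where the reacting atoms form a ring of five atoms, and the minima on both sides were optimised at B3LYP-D3(BJ)/def2-SVP; every other level here is a single point on those structures.

Unless something else is named, barriers are counted from the separated molecules and given in electronic energy, in the gas phase, at B3LYP-D3(BJ)/def2-SVP. The calculation finds a 14.8 kcal/mol barrier in electronic energy above the separated molecules at B3LYP-D3(BJ)/def2-SVP in the gas phase. For the whole step it gives a reaction energy of -80.8 kcal/mol in electronic energy between the separate, relaxed molecules of the two sides at B3LYP-D3(BJ)/def2-SVP in the gas phase.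

Now leave the structures alone and change the level. What comes out at B3LYP/6-31G(d)? That single point carries a 20.1 kcal/mol barrier in electronic energy above the separated molecules at B3LYP/6-31G(d)//B3LYP-D3(BJ)/def2-SVP in the gas phase. Its figure for the whole step is a reaction energy of -77.5 kcal/mol in electronic energy between the separate, relaxed molecules of the two sides at B3LYP/6-31G(d)//B3LYP-D3(BJ)/def2-SVP in the gas phase. Set beside the starting level, in electronic energy in the gas phase, the change from B3LYP-D3(BJ)/def2-SVP to B3LYP/6-31G(d)//B3LYP-D3(BJ)/def2-SVP raises the barrier, counted from the separated molecules, by 5.3 kcal/mol.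

And what comes out at B3LYP-D3(BJ)/6-31G(d)? This second single point carries a 12.7 kcal/mol barrier in electronic energy above the separated molecules at B3LYP-D3(BJ)/6-31G(d)//B3LYP-D3(BJ)/def2-SVP in the gas phase. Its figure for the whole step is a reaction energy of -85.4 kcal/mol in electronic energy between the separate, relaxed molecules of the two sides at B3LYP-D3(BJ)/6-31G(d)//B3LYP-D3(BJ)/def2-SVP in the gas phase. Set beside the starting level once again, in electronic energy in the gas phase, the change from B3LYP-D3(BJ)/def2-SVP to B3LYP-D3(BJ)/6-31G(d)//B3LYP-D3(BJ)/def2-SVP lowers the barrier, counted from the separated molecules, by 2.1 kcal/mol.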